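`O=C(C(F)(F)F)[C@H:7]1[CH:1]=[CH:4][CH2:6][C:8](=O)[O:2]1`

A trifluoroacetyl group sits on C7 and a carbonyl oxygen on C8 in the reaction as drawn, `O=C(C(F)(F)F)[C@H:7]1[CH:1]=[CH:4][CH2:6][C:8](=O)[O:2]1>>O=[C:8]=[O:2].O=C(C(F)(F)F)/[CH:7]=[CH:1]\[CH:4]=[CH2:6]`.

As drawn, from left to right, this step is a retro-hetero-Diels-Alder loss of carbon dioxide from a 3,6-dihydro-2-pyranone to a diene.

What does the left side hold? One molecule, `O=[C:8]1[CH2:6][CH:4]=[CH:1][C@H:7](C(=O)C(F)(F)F)[O:2]1`, with a six-membered ring made of C7, C1, C4, C6, C8 and O2. C8 and O2 are the carbon and the oxygen of a ring ester. C7 bears one hydrogen beside its trifluoroacetyl group and is a stereocentre. C6 is a methylene carbon, and C1 and C4 share the ring's double bond.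

What does the right side hold? Two molecules, and neither has a ring. Carbon dioxide, `O=[C:8]=[O:2]`, is built from C8, O2 and the carbonyl oxygen of C8. The other is the open-chain diene `[CH2:6]=[CH:4]/[CH:1]=[CH:7]\C(=O)C(F)(F)F`, a ketone with its trifluoroacetyl group on C7 and a methylene end at C6, its C1-C7 double bond drawn cis.

Which bonds are gone? C6-C8 breaks and C7-O2 breaks, and the ring opens at these two bonds.

Which bonds are new? No pair of atoms unbonded on the left is bonded on the right. C6-C4 rises to a double bond, C1-C7 rises to a double bond, and O2-C8 rises to a double bond. C4-C1 drops to a single bond. The stereocentre at C7 is gone on the right.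

Throughout this class one molecule becomes two; energies, geometries and harmonic frequencies alike come from B3LYP-D3(BJ)/def2-SVP, gas phase; the two reaction energies told here are taken between the separate, relaxed molecules of the two sides, as the product side's energy less the reactant side's; 298.15 K, every species an ideal gas at 1 atm. In electronic energy the reaction energy is -4.5 kcal/mol, in free energy -19.2 kcal/mol: this step's correction comes to -14.7 kcal/mol. One molecule ends as two, so vibration has turned into free motion: the entropy term alone comes to -12.8 kcal/mol; zero-point energy and thermal enthalpy make up the other -1.9 kcal/mol of the correction. Taking every class together, over 8,144 computed steps in which one molecule becomes two, none larger than 24 non-hydrogen atoms, the corrections have their median at -15.1 kcal/mol; -17.1 kcal/mol to -13.3 kcal/mol holds four in five; for a similar step of a class not counted here: take 15.1 kcal/mol off its electronic reaction energy; margin 2.0 kcal/mol. That margin comes from the steps counted, most of which lose a small molecule, and does not hold for every class: many steps that split a molecule take off about 18 kcal/mol. Narrowed to this class (492 counted steps) the median correction is -14.5 kcal/mol and four in five fall between -15.2 kcal/mol and -13.7 kcal/mol; this step's own correction lies inside that range. For a further step of the class: take 14.5 kcal/mol off its electronic reaction energy to obtain the one in free energy; margin 0.8 kcal/mol (how far that range reaches from its median); both margins are on the correction between the two kinds of energy, neither on the level's own error. On this step the coarser rule gives -19.6 kcal/mol against -19.2 kcal/mol computed: 0.4 kcal/mol apart, inside the coarser rule's margin of 2.0 kcal/mol. By the class's rule the estimate is -4.5 kcal/mol less 14.5 kcal/mol, or -19.0 kcal/mol: a gap of 0.2 kcal/mol to the computed -19.2 kcal/mol, inside that rule's margin of 0.8 kcal/mol; the nearer estimate is the class's.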